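Reaction as drawn, for later: `c1coc(-c2cccc[n:5]2)c1.C[C:3](=[O:7])[O:2][OH:4]>>c1coc(-c2cccc[n+:5]2[O-:4])c1.C[C:3]([OH:7])=[O:2]`.

As drawn, from left to right, this step is an oxidation of a pyridine at nitrogen to its N-oxide by a peracid.

Start at N5. It is a ring atom of a pyridine, a ring of six atoms, and it has two carbon neighbours. One of them is a ring carbon bearing hydrogen; the other carries the substituent, a furan ring of five atoms, joined through the furan carbon next to the furan oxygen. N5 bears no hydrogen and no charge in the reactant. The partner is peracetic acid: C3 holds a methyl group, a doubly bonded O7 and a singly bonded O2, and O2 is joined to O4, which ends the chain with H4. O4 is the oxygen that ends up on N5: N5-O4 forms and O4-O2 breaks, and O4 passes from O2 to N5. H4 leaves O4 too: O4-H4 breaks and H4-O7 forms, with H4 passing to O7 of the same molecule. At C3 the two oxygens swap roles: C3-O7 drops to a single bond and O2-C3 rises to a double bond. What comes out of the peracid is acetic acid, with O2 as its carbonyl oxygen and O7 bearing the former H4. In the other product, N5 carries a formal positive charge and O4 a formal negative charge.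

The geometries are those optimised in the gas phase, and a solvent model enters by single-point energies on them; the level is B3LYP-D3(BJ)/def2-SVP throughout, and the kind of energy is electronic; every barrier is taken from the separated molecules. This step's barrier stands at 7.3 kcal/mol in a conductor-like polarizable continuum model of acetonitrile and at 8.9 kcal/mol in the SMD (solvation model based on density) continuum model of acetonitrile; the shift with the change of model is +1.6 kcal/mol. In the class as counted, 55 steps, the median of the shifts is +1.4 kcal/mol, and +0.9 kcal/mol to +1.7 kcal/mol is the span of eight in ten; this step is one of the counted; it lies within that span. Where a further step of this class comes in, add 1.4 kcal/mol to its barrier in the conductor-like model of acetonitrile to estimate the one in the SMD model of acetonitrile, plus or minus 0.5 kcal/mol (so far does the span reach from its median); what the margin covers is the shift's spread among the counted steps, not a model's error. Taking this step as the case, 7.3 kcal/mol plus 1.4 kcal/mol is 8.7 kcal/mol, while the SMD model of acetonitrile gives 8.9 kcal/mol, and that leaves 0.2 kcal/mol, inside the margin; the barrier in the conductor-like model of acetonitrile, left as it is, lies 1.6 kcal/mol from the value computed in the SMD model of acetonitrile. On the same geometries the more reliable ωB97M-V/def2-TZVP puts this step's gas-phase barrier 12.3 kcal/mol higher than B3LYP-D3(BJ)/def2-SVP does.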